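Which bonds change in the step `[H]/[N:10]=[C:2](\C)[N:3](C)[OH:1].N=[CH2:4]>>[H]/N=[CH:4]\[C@@:2](C)([NH2:10])[N@@H+:3](C)[O-:1]`, in what sequence do they change, and how high is the barrier?

Start with what is drawn. In `[H]/[N:10]=[C:2](\C)[N:3](C)[OH:1]`, C2 carries a methyl group, a double bond to N10 and a single bond to N3. N10 bears one hydrogen. N3 carries a methyl group and O1, and O1 carries H1. The other reactant, `[CH2:4]=N`, has C4 with two hydrogens, one of them H4, and a double bond to a nitrogen that bears one hydrogen. In `[H]/N=[CH:4]\[C@@:2](C)([NH2:10])[N@@H+:3](C)[O-:1]`, C2 has four single bonds: to its methyl group, to N10, to N3 and to C4. N10 now bears two hydrogens, one of them the former H1. C4 keeps one hydrogen and its double bond to nitrogen. N3 carries its methyl group, the former H4 and O1, with a formal positive charge, and O1 has a formal negative charge and no hydrogen.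

Comparing the two sides, three bonds form: C2-C4, N3-H4 and H1-N10. Two bonds break: H4-C4 and O1-H1. C2-N10 drops to a single bond. Two hydrogens therefore migrate, H1 from O1 to N10 and H4 from C4 to N3, and the new carbon-carbon bond joins the two reactants.

The forecaster reasoned that the transfer of H1 would be cheap, since the bond to O1 would be polar and N10 would be basic. It expected this shift to run ahead of everything else. The forecaster expected the attack of C2 on C4 to cost real energy, and it expected that attack to be helped once N10 had taken up the proton. The forecaster judged H4 to be the demanding event, with a carbon-hydrogen bond to be broken and the hydrogen to be delivered to N3 in what it mistook for a hydride-like way, though as drawn the lone pair of N3 takes it up as a proton. The forecaster expected poor orbital overlap in the small ring of C2, C4, H4 and N3, and it expected nothing to stabilise the separated charges. It reasoned that the barrier would rest on this hydrogen shift. The forecaster expected a late transition state because the hydrogen shift would be the costly part. It expected the carbon-carbon bond to be largely made there and the proton to be already on N10. Within the hydrogen shift, it expected H4-C4 to change first and N3-H4 to consolidate only after it. The forecaster pictured two stages through the one transition state: proton transfer and carbon-carbon bonding would come first, and the supposedly hydride-like shift would come second.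

Now the path, from the reactant end. The level is B3LYP-D3(BJ)/def2-SVP in the gas phase and the energies are given in electronic energy, unless something else is named; a barrier is counted from the complex of the two partners. The charges are IAO charges and the bond orders are of Wiberg's kind, in the IAO basis.

The atoms to watch are the two migrating hydrogens and the two carbons that are to join. 2% into the stretch of the path in which the bonds change, the electronic energy at B3LYP-D3(BJ)/def2-SVP in the gas phase stands at 40.5 kcal/mol above the complex of the two partners; N3-H4 is 1.59 Å long (bond order 0.09), C2-C4 is 2.38 Å long (0.04), H1-N10 is 1.74 Å long (0.13), H4-C4 is 1.13 Å long (0.79), O1-H1 is 0.99 Å long (0.74).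

Where does the transition state lie? The transition state comes at 17% of the stretch of the path in which the bonds change. What do the same atoms look like at that saddle point? 17% into the stretch of the path in which the bonds change, the electronic energy at B3LYP-D3(BJ)/def2-SVP in the gas phase stands at 70.3 kcal/mol above the complex of the two partners; N3-H4 is 1.15 Å long (bond order 0.57), C2-C4 is 2.32 Å long (0.24), H1-N10 is 1.70 Å long (0.16), H4-C4 is 1.67 Å long (0.24), O1-H1 is 1.01 Å long (0.71). The carbon-carbon bond is less far along here than forecast, and the guess that H1 would already be on N10 does not hold.

How high is the climb to this point? The climb comes out as a barrier in electronic energy above the complex of the two partners at B3LYP-D3(BJ)/def2-SVP in the gas phase that comes to 70.3 kcal/mol. Beside it stands a barrier in electronic energy above the complex of the two partners at ωB97M-V/def2-TZVP//B3LYP-D3(BJ)/def2-SVP in the gas phase that comes to 72.1 kcal/mol. On the height of the climb, the blind forecast of 45.0 kcal/mol for the barrier in electronic energy above the complex of the two partners at B3LYP-D3(BJ)/def2-SVP in the gas phase came out 25.3 kcal/mol too low.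

Which changes have moved furthest at the saddle point? At the transition state, C2-C4 is less advanced than N3-H4, and at the transition state, C2-C4 is further along than H1-N10. At the transition state, H1-N10 and O1-H1 are about equally far along. For the place of the saddle point on the path, the blind forecast that the transition state would be late does not hold: judged by how far the bond changes have come, the transition state is early.

Do the bonds change together or one after the other? Take the two bonds at H4. H4-C4 reaches half of its change at 11% of the stretch of the path in which the bonds change, and N3-H4 reaches half of its change at 13% of that stretch. The blind forecast that H4-C4 would change before N3-H4 along the path does not hold: along the path H4-C4 and N3-H4 change together. Now the carbon-carbon bond. C2-C4 reaches half of its change at 32% of the stretch of the path in which the bonds change. Now the two bonds at H1. H1-N10 reaches half of its change at 80% of that stretch, and O1-H1 reaches half of its change at 80% of that stretch. Set against each other, along the path H4-C4 changes before H1-N10, and along the path C2-C4 changes before O1-H1. The blind forecast that H1 would lead and that H4 would shift after carbon-carbon bonding does not hold: H4 moves first and H1 last. And the shape of the path: the blind forecast that the path would run in two stages does not hold: the path has a single stage.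

Then the atoms to watch are H1, O1 and N10, with C2 and C4 beside them. 76% into the stretch of the path in which the bonds change, the electronic energy at B3LYP-D3(BJ)/def2-SVP in the gas phase stands at 29.8 kcal/mol above the complex of the two partners; N3-H4 is 1.02 Å long (bond order 0.87), C2-C4 is 1.66 Å long (0.86), H1-N10 is 1.34 Å long (0.43), H4-C4 is 2.28 Å long (0.01), O1-H1 is 1.18 Å long (0.46).

At 76% of that stretch the path is not yet at its end: the energy there lies 20.2 kcal/mol above the minimum at the product end of the path. The calculation gives a reaction energy in electronic energy between the minima at the two ends of the path at B3LYP-D3(BJ)/def2-SVP in the gas phase that comes to 9.6 kcal/mol.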